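At the reactant end of the path, before any bond has started to change, two separate molecules are present. The reaction as drawn is `CC(C)/[CH:2]=[S+:3]/[O-:4].C[C:8](C(=O)C(F)(F)F)=[CH2:5]>>CC(C)[C@H:2]1[S:3][O:4][C@:8](C)(C(=O)C(F)(F)F)[CH2:5]1`. The step drawn here, read from left to right, is a 1,3-dipolar cycloaddition of a sulfine (a thiocarbonyl oxide) to an alkene. In the sulfine `CC(C)/[CH:2]=[S+:3]/[O-:4]` a chain of three atoms runs from C2 through S3 to O4. C2 carries one hydrogen and an isopropyl group and is joined to S3 by a double bond. S3 is drawn with a formal positive charge, and O4, bonded to S3 alone, with a formal negative charge, which leaves the molecule as a whole neutral. In the alkene `C[C:8](C(=O)C(F)(F)F)=[CH2:5]` the double bond joins C5 and C8. C5 is a methylene end with two hydrogens and no other group. C8 bears no hydrogen and carries two substituents: a methyl group and a trifluoroacetyl group, whose carbonyl carbon is bonded directly to C8 and bears the trifluoromethyl group. Two bonds form between the partners. C2-C5 is a new bond, joining the isopropyl-bearing carbon of the sulfine to the methylene end of the alkene. O4-C8 is the other new bond, joining the oxygen of the sulfine to the alkene carbon that carries the methyl and trifluoroacetyl groups. No bond is marked as breaking outright. C2-S3 drops to a single bond, and C5-C8 drops to a single bond. S3 and O4 are drawn joined by a single line on both sides of the arrow, and their formal charges are absent from the product. The product `CC(C)[C@H:2]1[S:3][O:4][C@:8](C)(C(=O)C(F)(F)F)[CH2:5]1` is a neutral five-membered ring, with the sequence C2, S3, O4, C8, C5 and back to C2, in which sulfur and oxygen are neighbours. S3 carries two single bonds there, to C2 and to O4. C2 retains its hydrogen and its isopropyl group and is a stereocentre as drawn. C8 retains its methyl and trifluoroacetyl groups, has O4 and C5 as its ring neighbours, and is a second stereocentre as drawn. C5 is the methylene group of the ring, between C2 and C8. The carbonyl group of the trifluoroacetyl substituent stands outside the ring and is drawn unchanged. At the saddle point between these two ends, the reacting atoms form a ring of five atoms, and the shape is exo, with the trifluoroacetyl carbonyl group s-trans to the reacting C5-C8 double bond. A bond's progress is the share made of its change in Wiberg bond order from end to end of the path; the energies, electronic, in the gas phase, at B3LYP-D3(BJ)/def2-SVP, count from the complex of the two partners. This step's barrier is 11.3 kcal/mol and its reaction energy -30.4 kcal/mol. The saddle point has C2-C5 at 2.08 Å (bond order 0.47) and O4-C8 at 2.42 Å (bond order 0.20). There the two forming bonds have come 34% of their way on the mean; in its class, 299 steps computed alike, the median is 37% and eight of ten lie between 33% and 39%: this step lies at the lower edge of that span, within a point of its end. Cut in two at their median reaction energy, -30.6 kcal/mol, these steps part so: the more downhill half has its saddle points at a median of 36%, the other half at 38%: in this class the bonds have come less far at the saddle points of the more downhill steps; this step is of the less downhill half. Three classes computed alike, in the order of their median reaction energies, each with that median and with the median of how far the bonds have come at its saddle points: a loss of carbon dioxide from a dioxazolone to an isocyanate (the Lossen type), 65 steps: -46.0 kcal/mol, 45%; this step's class, 299 steps: -30.6 kcal/mol, 37%; a four-electron ring opening of a 1-azetine, 284 steps: -6.2 kcal/mol, 46%. On a next step of this step's class allow for 4 points to either side of the class's median: eight of ten or more of its steps lie within that; less far the more downhill that next step is. Oxidised sulfur needs a larger basis than def2-SVP. With the geometries unchanged, a better level, ωB97M-V/def2-TZVP, gives this step a barrier of 19.6 kcal/mol and a reaction energy of -26.1 kcal/mol. At ωB97M-V/def2-TZVP the median reaction energy for this step's class would be about -27 kcal/mol in place of -30.6 kcal/mol.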